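Look at the reaction as drawn, `c1ccc([N+:8](=[CH2:6])[O-:3])cc1.C[C:1]#[C:4]CC#N>>C[C:1]1=[C:4](CC#N)[O:3][N:8](c2ccccc2)[CH2:6]1`. On the left, N8 carries a phenyl ring, O3 and the methylene carbon C6. In the other partner, C1 of the triple bond carries a methyl group, and C4 carries a methylene group that bears the cyano group. On the right, C6-C1 and O3-C4 are new bonds, C1-C4 drops to a double bond, and C6-N8 drops to a single bond. The product holds a ring of five atoms. The step drawn here, read from left to right, is a 1,3-dipolar cycloaddition of a nitrone to an alkyne.

How high is the climb to the saddle point of this step? Which kind of energy do you quote for it, and what happens to the number when you change that kind? You need a starting convention: unless the sentence names something else, read every energy as electronic energy at ωB97M-V/def2-TZVP on geometries from B3LYP-D3(BJ)/def2-SVP in the gas phase and every barrier as measured from the separated molecules. For this saddle point, the calculation finds a barrier of 9.1 kcal/mol above the separated molecules, in electronic energy at ωB97M-V/def2-TZVP//B3LYP-D3(BJ)/def2-SVP in the gas phase.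

Now go from one kind of energy to the next. Zero-point energy is the vibrational energy that a molecule keeps even in its lowest vibrational state. What does that term do here? Going from electronic energy to electronic energy with zero-point energy at B3LYP-D3(BJ)/def2-SVP in the gas phase raises the barrier, counted from the separated molecules, by 1.4 kcal/mol. The saddle point now stands at a barrier of 10.5 kcal/mol above the separated molecules, in electronic energy with zero-point energy at ωB97M-V/def2-TZVP//B3LYP-D3(BJ)/def2-SVP in the gas phase.

And enthalpy? Going from electronic energy to enthalpy at B3LYP-D3(BJ)/def2-SVP in the gas phase moves the barrier, counted from the separated molecules, by 0.9 kcal/mol: the two values count as about the same. The value itself is a barrier of 10.0 kcal/mol above the separated molecules, in enthalpy at ωB97M-V/def2-TZVP//B3LYP-D3(BJ)/def2-SVP in the gas phase.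

What happens at the free energy? Going from electronic energy to free energy (harmonic, 1 atm) at B3LYP-D3(BJ)/def2-SVP in the gas phase raises the barrier, counted from the separated molecules, by 14.8 kcal/mol. The number you quote is now a barrier of 23.9 kcal/mol above the separated molecules, in free energy (harmonic, 1 atm) at ωB97M-V/def2-TZVP//B3LYP-D3(BJ)/def2-SVP in the gas phase.

What about the low modes? With their treatment changed, you quote a barrier of 24.6 kcal/mol above the separated molecules, in free energy (low modes after Grimme, 1 atm) at ωB97M-V/def2-TZVP//B3LYP-D3(BJ)/def2-SVP in the gas phase.

And the standard state? Staying with the harmonic treatment, you quote a barrier of 22.0 kcal/mol above the separated molecules, in free energy (harmonic, 1 M) at ωB97M-V/def2-TZVP//B3LYP-D3(BJ)/def2-SVP in the gas phase. With both changes in place, the computed value is a barrier of 22.7 kcal/mol above the separated molecules, in free energy (low modes after Grimme, 1 M) at ωB97M-V/def2-TZVP//B3LYP-D3(BJ)/def2-SVP in the gas phase. Each of these numbers belongs to one and the same saddle point.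

Where does the step lead? The step shows a reaction energy of -47.0 kcal/mol between the minima at the two ends of the path, in electronic energy at ωB97M-V/def2-TZVP//B3LYP-D3(BJ)/def2-SVP in the gas phase. It also shows a reaction energy of -44.9 kcal/mol between the minima at the two ends of the path, in electronic energy at B3LYP-D3(BJ)/def2-SVP in the gas phase.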